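`CO[CH:5]=[C:7]=O.C[C:3](C)=[C:8]=O`

The bonds to deal with are C5-C8 and C7-C3, the new bonds to be made, and C5-C7 and C3-C8, which each drop to a single bond, all read from the labels of the reaction as drawn: `CO[CH:5]=[C:7]=O.C[C:3](C)=[C:8]=O>>CO[C@@H:5]1[C:7](=O)[C:3](C)(C)[C:8]1=O`. As drawn, from left to right, this step is a [2+2] cycloaddition of two ketenes to a cyclobutane-1,3-dione.

One molecule, `CO[CH:5]=[C:7]=O`, is a ketene: a chain of C5, C7 and an oxygen, joined by two double bonds. C5 is the end carbon of that chain and carries one hydrogen and a methoxy group, attached through the oxygen of the group. C7 is the central carbon and carries only C5 and its oxygen. The partner, `C[C:3](C)=[C:8]=O`, is also a ketene. Its end carbon C3 carries two methyl groups and no hydrogen, and its central carbon C8 carries only C3 and its oxygen.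

Each new bond joins an end carbon of one ketene to the central carbon of the other: C5-C8 forms between the methoxy-bearing carbon and the central carbon of the partner, and C7-C3 forms between the central carbon of the methoxy ketene and the carbon with the two methyl groups. No bond breaks, and the carbon-oxygen double bonds at C7 and C8 stay as drawn.

The product, `CO[C@@H:5]1[C:7](=O)[C:3](C)(C)[C:8]1=O`, has a new ring of four carbons, running C5, C7, C3, C8 and back to C5. In that ring C7 and C8 each bear a ketone oxygen, C5 bears a hydrogen and a methoxy group, and C3 bears two methyl groups.

Counted from the separated molecules: electronic energies, gas phase, geometries from B3LYP-D3(BJ)/def2-SVP throughout. From B3LYP-D3(BJ)/def2-SVP to ωB97M-V/def2-TZVP this step's barrier goes from 12.9 kcal/mol to 17.5 kcal/mol: by +4.6 kcal/mol. The class's own record, 99 steps computed alike: a median move of +4.6 kcal/mol, eight of ten from +3.6 kcal/mol to +5.9 kcal/mol: this step lies inside that span. For a next step of this class computed alike: add the class's median to the barrier at B3LYP-D3(BJ)/def2-SVP and allow for 1.3 kcal/mol: so near the sum came to the barrier at ωB97M-V/def2-TZVP in eight of ten or more of these steps. For this step too the sum came within the allowance: 17.5 kcal/mol, 0.0 kcal/mol from its barrier at ωB97M-V/def2-TZVP.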